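Let us start with what sits where on the board. Here is the diene, `CO[C:3]1=[CH:9]C[CH:8]=[CH:5]1`, and here is the aldehyde, `c1coc(C[CH:1]=[O:4])n1`. The diene is a ring of five atoms: C3, C9, a methylene carbon, C8 and C5. A methoxy group sits on C3, an inner carbon of the diene. C9 is bonded directly to C3, while C8 is bonded to C5, which carries a hydrogen. The methylene carbon links the two termini, C9 and C8. In the aldehyde, C1 is the carbonyl carbon and O4 its oxygen. C1 also carries a methylene group that leads to the oxazole ring.

Each terminus of the diene must meet one end of the carbonyl, and that can go two ways. In the meta paths, C9-C1 and C8-O4 form, as in `CO[C:3]1=[CH:9]C[CH:8]=[CH:5]1.c1coc(C[CH:1]=[O:4])n1>>CO[C:3]1=[CH:5][C@@H:8]2C[C@H:9]1[C@H:1](Cc1ncco1)[O:4]2`. In the para paths, C8-C1 and C9-O4 form, as in `CO[C:3]1=[CH:9]C[CH:8]=[CH:5]1.c1coc(C[CH:1]=[O:4])n1>>CO[C:3]1=[CH:5][C@@H:8]2C[C@H:9]1[O:4][C@@H:1]2Cc1ncco1`. Either way C3-C5 rises to a double bond, while C3-C9, C5-C8 and C1-O4 each drop to a single bond. Each pairing then goes by two names: endo meta gives `COC1=C[C@@H]2C[C@H]1[C@H](Cc1ncco1)O2`, exo meta gives `COC1=C[C@H]2C[C@@H]1[C@H](Cc1ncco1)O2`, endo para gives `COC1=C[C@@H]2C[C@H]1O[C@@H]2Cc1ncco1` and exo para gives `COC1=C[C@@H]2C[C@H]1O[C@H]2Cc1ncco1`.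

From these structures the forecaster reasoned that the methoxy group would make C9 the nucleophilic end of the diene. It expected C1 to be the electron-poor end of the carbonyl. The forecaster argued that the meta pairing would match these two ends, while the para pairing would force C9 onto the oxygen at a clear cost. Both meta paths should therefore lie below both para paths. The forecaster thought that the group on C1 would bring the endo arrangement no conjugating carbonyl to gain from. Within each pairing exo should lie below endo, with the mismatch of the pairing expected to be the larger effect.

Energies are given in electronic energy at ωB97M-V/def2-TZVP//B3LYP-D3(BJ)/def2-SVP in the gas phase and a barrier is counted from the separated molecules, unless something else is named. The blind forecast that the barriers would rise in the order the exo meta path, the endo meta path, the exo para path and the endo para path does not hold: in rising order of the barrier in electronic energy above the separated molecules at ωB97M-V/def2-TZVP//B3LYP-D3(BJ)/def2-SVP in the gas phase: the exo meta path, 14.1 kcal/mol, and the endo meta path, 14.2 kcal/mol, about the same; the endo para path, 20.0 kcal/mol; the exo para path, 23.8 kcal/mol.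

Place the two meta paths side by side: the barrier in electronic energy above the separated molecules at ωB97M-V/def2-TZVP//B3LYP-D3(BJ)/def2-SVP in the gas phase of the exo meta path and that of the endo meta path lie 0.1 kcal/mol apart, which counts as about the same. The exo meta path and the endo meta path lie too close to name a winner. Across to the para paths, the barrier in electronic energy above the separated molecules at ωB97M-V/def2-TZVP//B3LYP-D3(BJ)/def2-SVP in the gas phase of the exo meta path lies 5.9 kcal/mol below that of the endo para path. Then the remaining path: the barrier in electronic energy above the separated molecules at ωB97M-V/def2-TZVP//B3LYP-D3(BJ)/def2-SVP in the gas phase of the exo meta path lies 9.7 kcal/mol below that of the exo para path.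

Now we walk to the saddle points, and for that we fix a convention: bond orders are Wiberg bond orders in the IAO basis, at B3LYP-D3(BJ)/def2-SVP. We take the meta pair now. The optimised structures show lengths of 1.91 Å for C9-C1 and 2.17 Å for C8-O4 at the transition state of the endo meta path, and on average the two forming bonds stand at 44% of their change in bond order. Beside these stand lengths of 1.86 Å for C9-C1 and 2.24 Å for C8-O4 at the transition state of the exo meta path, and on average the two forming bonds stand at 45% of their change in bond order. The para pair shows lengths of 1.90 Å for C8-C1 and 2.13 Å for C9-O4 at the transition state of the endo para path, and on average the two forming bonds stand at 46% of their change in bond order. Next come lengths of 1.90 Å for C8-C1 and 2.13 Å for C9-O4 at the transition state of the exo para path, and on average the two forming bonds stand at 46% of their change in bond order.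

Where on the path do these structures stand? The transition state is central in all four paths. How evenly do the two new bonds move? In rising order of the synchronicity at the transition state: the exo meta path, 0.62, and the endo meta path, 0.67, about the same; the endo para path, 0.75, and the exo para path, 0.75, about the same. And within each pair of new bonds, which one has come along the path ahead of its partner? At the transition state of the endo meta path, C8-O4 is less advanced than C9-C1, and at the transition state of the exo meta path, C8-O4 is less advanced than C9-C1. On the para side, C8-C1 is further along than C9-O4 at the transition state of the endo para path, and at the transition state of the exo para path, C8-C1 is further along than C9-O4.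

Now we turn to the product side: in rising order of the reaction energy in electronic energy between the separate, relaxed molecules of the two sides at ωB97M-V/def2-TZVP//B3LYP-D3(BJ)/def2-SVP in the gas phase: the endo meta path, -16.7 kcal/mol; the exo meta path, -15.5 kcal/mol, and the endo para path, -15.0 kcal/mol, about the same; the exo para path, -13.7 kcal/mol. Does the reaction energy go along with the barrier here?

Among the four paths, in every pair that differs in both, the lower barrier in electronic energy above the separated molecules at ωB97M-V/def2-TZVP//B3LYP-D3(BJ)/def2-SVP in the gas phase goes with the lower reaction energy between the separate, relaxed molecules of the two sides; in one further pair the barrier differs though the reaction energy does not.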